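A: Read the reactant `C[NH:5][NH:4][NH:6][CH2:2]C` as drawn. Three nitrogens stand in a chain: N5, N4, N6. N5 bears a methyl group and H5. N6 bears the ethyl group through its methylene carbon C2.

B: And the products?

A: Ethane, `C[CH3:2]`, and the three-nitrogen fragment `C/[N:5]=[NH+:4]/[NH-:6]`, drawn with a positive formal charge on N4 and a negative one on N6.

B: Which bonds change, then?

A: C2-N6 breaks and N5-H5 breaks, while C2-H5 forms. As drawn, N4-N5 rises to a double bond. The reacting atoms H5, N5, N4, N6 and C2 form a ring of five atoms at the transition state.

B: What would one expect from the structures alone?

A: The forecaster reasoned that handing a hydrogen to a saturated carbon while its leaving group departs should be intrinsically unfavourable. It reasoned that nothing stands nearby that could stabilise developing charge. The forecaster thought that the nitrogen chain would ease the cost somewhat, since N6 could take up electron density.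

B: And the geometry?

A: The forecaster argued that C2 should be largely freed from N6 before it could accept H5. It therefore expected C2-N6 to be strongly stretched at the saddle point. N5-H5 was expected to be only moderately elongated, with H5 mostly on nitrogen. By change in bond order, the forecaster judged that the C2-N6 cleavage would be the more advanced of the two.

Bond orders (Wiberg, IAO basis) and IAO charges are ours, at B3LYP-D3(BJ)/def2-SVP on the geometries of the RGD1 data set. The saddle point and the energies are that set's own: electronic energies at B3LYP-D3/TZVP in the gas phase, each side as the set optimised it, each molecule on its own. The set assigned the saddle point to this reaction with a trained classifier, and it reports no path followed from it at a DFT level.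

B: How long are the three bonds at the saddle point?

A: The optimised structure has C2-H5 at 1.63 Å and C2-N6 at 2.49 Å and N5-H5 at 1.15 Å at the transition state.

B: The carbon-nitrogen distance, then.

A: The forecast of 2.35 Å for C2-N6 is 0.14 Å shorter than the calculated value and counts as a hit. For the bond to hydrogen: the forecast of 1.15 Å for N5-H5 is exactly the calculated value and counts as a hit.

B: How far has each bond come?

A: In shares of bond-order change, C2-N6 stands at 61% of its change in bond order, and N5-H5 stands at 31% of its change in bond order. The new bond to carbon has its own share: C2-H5 stands at 30% of its change in bond order.

B: And the comparison of the two breaking bonds?

A: The blind forecast that C2-N6 would be further along than N5-H5 at the transition state holds: at the transition state, C2-N6 is further along than N5-H5.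

B: Where does the saddle point stand between the two sides?

A: The saddle point is central, and on average the three forming and breaking bonds stand at 40% of their change in bond order at the transition state.

B: How high is the barrier?

A: The calculation finds a barrier above the reactant that comes to 60.6 kcal/mol. Against that number, the blind forecast of 82.0 kcal/mol for the barrier lies 21.4 kcal/mol over the calculated value.

B: How do the two sides compare?

A: Between them stands a reaction energy that comes to 18.4 kcal/mol.

B: And the way back?

A: The back reaction meets a reverse barrier above the separate products that comes to 42.2 kcal/mol.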